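Start with the groups on the reacting atoms in this reaction: `COC(=O)c1ccc([S@:7](=O)[O:2][CH2:8][C:9]#[C:3]C)cc1>>COC(=O)c1ccc([S:7](=O)([C:3](C)=[C:9]=[CH2:8])=[O:2])cc1`. The step drawn here, read from left to right, is a [2,3] rearrangement of a propargyl sulfinate to an allenyl sulfone.

What sits on S7 in the reactant? You find three neighbours: a benzene ring, which carries a methyl ester group at the position opposite sulfur; a doubly bonded sulfinyl oxygen; and O2, singly bonded. S7 is drawn as a stereocentre there. And what sits on O2? Its other neighbour is the methylene carbon C8, and C8 is joined to C9. C9 is triple-bonded to C3, and C3 carries a methyl group. The chain of C8, C9 and C3 has oxygen at one end and the methyl group at the other.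

Now the product. Which bonds must change to reach it? C3-S7 forms, a new bond from sulfur to the carbon with the methyl group. C8-O2 breaks, and C8 stands as a methylene end. C9-C8 rises to a double bond. C3-C9, a triple bond in the reactant, is a double bond in the product, and C9 stands between two double bonds. O2-S7 rises to a double bond. What does S7 carry in the product? Four neighbours: the benzene ring, C3 and two doubly bonded oxygens, one of them O2. The drawing of the product has no stereo mark at S7.

The zero of every barrier is the reactant at its lowest located minimum; every structure stays as optimised in the gas phase; a solvent model changes the energy alone; barriers are told in electronic energy, at B3LYP-D3(BJ)/def2-SVP. For this step the calculation gives a barrier of 33.6 kcal/mol in the gas phase and of 32.6 kcal/mol in a conductor-like polarizable continuum model of acetonitrile, a shift of -1.0 kcal/mol with the change of medium. Looking at all 85 counted steps of this class, eight of ten shifts lie from -3.0 kcal/mol to -1.3 kcal/mol, around a median of -1.9 kcal/mol; this step is not one of the counted; it lies above that span. When a further step of the class is taken up, to get the barrier in the conductor-like model of acetonitrile, take 1.9 kcal/mol off the one in the gas phase; the margin that goes with the estimate is 1.1 kcal/mol, the span's greatest distance from the median; the margin takes up the spread of the shift: how near a continuum model comes to a real solvent is another matter; at 1.1 kcal/mol the margin is over half of the median's 1.9 kcal/mol: the rule says which way the barrier shifts rather than how far. On the present step 33.6 kcal/mol less 1.9 kcal/mol comes out at 31.7 kcal/mol, beside 32.6 kcal/mol computed in the conductor-like model of acetonitrile; the gap, 0.9 kcal/mol, lies inside the margin; with nothing taken off the gap would be 1.0 kcal/mol; a step past the span's end nearer the median may still be inside the margin, which goes by the longer side.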